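The bonds to be made and broken are read from `O=[N+]([O-])c1cccc(/[N:5]=[CH:6]/[O:8][c:2]2ccccc2)c1>>O=[N+]([O-])c1cccc([N:5]([CH:6]=[O:8])[c:2]2ccccc2)c1`: C2-N5 forms and C2-O8 breaks. The step drawn here, read from left to right, is a Chapman rearrangement. The reactant `O=[N+]([O-])c1cccc(/[N:5]=[CH:6]/[O:8][c:2]2ccccc2)c1` is a formimidate carrying an aryl group at each end of its N5, C6, O8 chain. N5 has two neighbours: C6, joined to it by a double bond, and a ring carbon of a nitrophenyl group, whose nitro group stands meta to N5. C6 bears one hydrogen and O8, and O8 links C6 to C2. C2 is the ipso carbon of an unsubstituted phenyl ring; it bears no hydrogen, and its two neighbours in that ring each carry one. In the step, C2 passes from O8 to N5, the two atoms flanking C6. O8-C6 rises to a double bond, and C6-N5 drops to a single bond. The product `[O:8]=[CH:6][N:5]([c:2]1ccccc1)c1cccc([N+](=O)[O-])c1` is a formamide, in which C6 bears its hydrogen and the carbonyl oxygen O8. N5 there bears three carbon substituents, namely C6, C2 and the nitrophenyl ring carbon, and it has no hydrogen. The level is B3LYP-D3(BJ)/def2-SVP throughout, and the kind of energy is electronic; the structures are the gas-phase ones throughout, and a solvent model is laid on them in single-point calculations; a barrier is counted from the reactant at its lowest located minimum. For this step a barrier of 45.1 kcal/mol in the gas phase stands beside one of 43.9 kcal/mol in a conductor-like polarizable continuum model of acetonitrile: the change of medium shifts the barrier by -1.2 kcal/mol. Taking the 151 counted steps of the class together, a median shift of -2.1 kcal/mol is found, and a span of -3.5 kcal/mol to -1.1 kcal/mol for eight of ten; this step, itself counted, lies within that span. Turning to a further step of this class, the barrier in the conductor-like model of acetonitrile is estimated as the one in the gas phase less 2.1 kcal/mol; the margin that goes with the estimate is 1.4 kcal/mol, the span's greatest distance from the median; no error of a continuum model is in that margin, only the spread of the shift; at 1.4 kcal/mol the margin is over half of the median's 2.1 kcal/mol: the rule says which way the barrier shifts rather than how far. For the step at hand, 45.1 kcal/mol less 2.1 kcal/mol gives 43.0 kcal/mol, and the calculation in the conductor-like model of acetonitrile has 43.9 kcal/mol; the gap, 0.9 kcal/mol, lies inside the margin; with nothing taken off the gap would be 1.2 kcal/mol.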